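Which bonds have to be made and broken in the step `[N-:7]=[N+:5]=[O:3].FC(F)(F)c1ccc([C:2]#[CH:1])cc1>>FC(F)(F)c1ccc(-[c:2]2[n:7][n:5][o:3][cH:1]2)cc1`, and what sits at each atom that takes a new partner?

Two bonds have to be made, O3-C1 and N7-C2. As drawn, from left to right, this step is a 1,3-dipolar cycloaddition of nitrous oxide to an alkyne.

One reactant, `[N-:7]=[N+:5]=[O:3]`, is a chain of three atoms, with N7 and O3 at its ends and N5 in the middle; as drawn, N5 carries a formal positive charge and N7 a formal negative charge. The other reactant, `[CH:1]#[C:2]c1ccc(C(F)(F)F)cc1`, is a terminal alkyne on a benzene ring: C1 is the end carbon and bears a hydrogen, C2 is the inner carbon and bears the ring, and a trifluoromethyl group stands para to C2. Two molecules stand on the left of the arrow and one on the right. The product, `FC(F)(F)c1ccc(-[c:2]2[cH:1][o:3][n:5][n:7]2)cc1`, holds a new five-membered ring built from C1, C2, N7, N5 and O3, and it carries no formal charges. Of these five ring atoms, two are carbon, two are nitrogen and one is oxygen. At the new bonds, O3 meets the carbon that bears the hydrogen, and N7 meets the carbon that bears the benzene ring.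

Nothing between the labelled atoms has to be broken outright. O3-N5 and N5-N7, each drawn double in the reactant, are bonds of the new ring in the product. C1-C2, drawn triple in the alkyne, is a bond of that ring as well. In the product, O3, N5 and N7 each have two neighbours, all of them within the ring.

Electronic energies in the gas phase are used throughout; the geometries come from B3LYP-D3(BJ)/def2-SVP and stay the same at both levels; reaction energies are differences between the separate, relaxed molecules of the two sides. At B3LYP-D3(BJ)/def2-SVP this step's reaction energy is -44.4 kcal/mol; at B3LYP-D3(BJ)/def2-TZVP it is -38.6 kcal/mol: the reaction energy shifts by +5.8 kcal/mol. For this class (119 counted steps), the shift has a median of +5.8 kcal/mol, eight of ten from +5.3 kcal/mol to +6.3 kcal/mol; among those counted, this step lies inside that span. Given a further step of the class, add 5.8 kcal/mol to its reaction energy at B3LYP-D3(BJ)/def2-SVP to estimate the one at B3LYP-D3(BJ)/def2-TZVP; 0.5 kcal/mol is the margin, as far as that span reaches from the median; it is the shift's spread that the margin measures: how near either level comes to the true value is another matter. Worked on this step, -44.4 kcal/mol plus 5.8 kcal/mol makes -38.6 kcal/mol: the value at B3LYP-D3(BJ)/def2-TZVP, to the tenth; if the 5.8 kcal/mol is left out, the gap comes to 5.8 kcal/mol.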